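`CS[C:6](=[S:7])[O:8][CH2:1][CH2:4]CC#N>>CS[C:6]([SH:7])=[O:8].N#CC[CH:4]=[CH2:1]`

`CS[C:6](=[S:7])[O:8][CH2:1][CH2:4]c1c(F)c(F)c(F)c(F)c1F>>CS[C:6]([SH:7])=[O:8].Fc1c(F)c(F)c([CH:4]=[CH2:1])c(F)c1F`

The two reactions drawn here belong to one class: read from left to right, each is a Chugaev elimination.

One group separates the two starting materials: the cyanomethyl member has a cyanomethyl group on C4, and the pentafluorophenyl member has a pentafluorophenyl ring there. Everything else in the two molecules is identical. Each is a xanthate ester, the kind of compound a synthetic chemist makes from an alcohol. Its thiocarbonyl carbon C6 is double-bonded to S7 and carries a methylthio group and O8. O8 is bonded to the methylene carbon C1, and C1 is bonded to C4, which carries H4 and the varied group.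

The bond changes are the same in both members. H4-S7 forms, while H4-C4 and C1-O8 break. C4-C1 rises to a double bond, O8-C6 rises to a double bond, and C6-S7 drops to a single bond. At the transition state, C1, C4, H4, S7, C6 and O8 form a ring of six atoms.

The varied group is bonded directly to C4, an atom that gives up H4. In the cyanomethyl member, a methylene stands between C4 and the cyano group. In the pentafluorophenyl member, a ring carbon is bonded to C4, and the other five ring carbons each carry fluorine.

The products are an alkene and a thiol. The alkene has its double bond between C4 and C1: a nitrile with a terminal vinyl group in the cyanomethyl member, pentafluorostyrene in the pentafluorophenyl member. Both members give the same thiol, in which C6 is double-bonded to O8 and holds the methylthio group and S7, with the former H4 now on S7.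

Both members' barriers are counted from the reactant at its lowest located minimum; a gap is called only where it is larger than 1.0 kcal/mol; all barriers here are electronic energies from one level, B3LYP-D3(BJ)/def2-SVP; both media use one set of geometries, optimised in the gas phase.

In the gas phase, the cyanomethyl member has a barrier of 41.0 kcal/mol and the pentafluorophenyl member one of 38.9 kcal/mol; the gap is 2.1 kcal/mol, and the lower barrier is the pentafluorophenyl member's.

For the cyanomethyl member the barrier in a conductor-like polarizable continuum model of toluene is 40.4 kcal/mol, for the pentafluorophenyl member it is 38.8 kcal/mol; the pentafluorophenyl member's is the lower by 1.6 kcal/mol.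

From the gas phase to the conductor-like model of toluene the cyanomethyl member's barrier moves by -0.6 kcal/mol and the pentafluorophenyl member's by -0.1 kcal/mol; taken as the pentafluorophenyl member's barrier less the cyanomethyl member's, the gap is -2.1 kcal/mol in the gas phase and -1.6 kcal/mol in the conductor-like model of toluene, a move of 0.5 kcal/mol.

Over 117 counted pairs, made of 137 reactions of this class, 0.8 kcal/mol is the median size of a barrier's move and 0.3 kcal/mol that of a gap's; eight of ten gaps move by 0.7 kcal/mol or less; the order that is called in the gas phase, in 85 pairs, stands in the conductor-like model of toluene in 78, is turned round in none and is too close to call in 7; this pair is among those counted.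

With a further pair of the class in view, the gap in the gas phase carries over to the conductor-like model of toluene as it is, within 0.7 kcal/mol in eight cases of ten; against a gap's 0.3 kcal/mol, a barrier's own median move is 0.8 kcal/mol: twice as much or more; these numbers leave aside how near the continuum model comes to the truth.

Here the gap moves by 0.5 kcal/mol, which is within the allowance of 0.7 kcal/mol; the order of the two holds, with the pentafluorophenyl member the lower in the gas phase as in the conductor-like model of toluene.

How often such an estimate holds was counted on some computed cases of the class; for further cases it may hold less often.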